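Here is case A: `S(=O)(c1cc[c:2](-[n:1]2nc([cH:8][c:3]2-[c:4]2[c:5](cc(C)c[cH:10]2)[OH:6])C(F)(F)F)cc1)(N)=O`. Start at its methyl group, which sits on a six-membered ring. Walk around that ring past the carbon that carries the hydroxy group and you arrive at C4. From C4 one bond leads out to C3, a member of a five-membered ring with two nitrogens and a trifluoromethyl group. That bond, C3-C4, is the one you will watch.

Here is case B: `[c:16]1(-[c:17]2[c:18]([OH:11])c3c(OC)cc(cc3c(-c3cccc(N)c3)[cH:13]2)C)[cH:20]c(-c2cccc(c2)N)c2c([c:12]1[OH:14])c(cc(C)c2)OC`. Start this time at a methoxy group, on a pair of fused six-membered rings that also holds a methyl group. Cross the fusion, step past the carbon holding an aminophenyl ring, go through C20, and you stand on C16. From C16 one bond leads to C17, and beyond C17 the whole unit appears again, with its own methoxy group, methyl group and aminophenyl ring.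

What do these two share? The step, each time, is a biaryl-type turn through the plane. The rings at the axis differ: case A joins a five-membered ring to a six-membered ring, while case B joins two six-membered rings, each fused to a further ring. The structures and energies come from OrbMol v2 (a neural network potential).

Take case A first. Around C3-C4 of case A, C5 bears a hydroxy group, C10 bears a hydrogen, N1 bears an aryl ring and C8 bears a hydrogen. Now turn the bond and follow the atoms. Going through the plane brings N1 of case A past C10 and C8 past C5. How far does it go? The twist about C3-C4 of case A reads 0° at the transition state, against about 55° in the form it leaves and about 55° in the form it reaches. At the saddle point the torsion angle N1-C3-C4-C5 of case A comes to 180°. Which atoms meet? Where N1 of case A passes C10, the nearest approach is C2···H10 at 2.28 Å. On the edge where C8 of case A faces C5, the closest contact at the transition state is H8···O6 at 2.19 Å. What happens at the axis itself? C3-C4 of case A is 1.47 Å in the form it leaves, 1.48 Å in the transition state and 1.47 Å in the form it reaches. At the saddle point the angle N1-C3-C4 of case A comes to 125°; it is 123° in the form it leaves and 123° in the form it reaches. Does anything else move? The group joined through N1-C2 of case A turns as well. The potential was trained to match ωB97M-V in def2-TZVPD.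

Now case B, on the same plan. Of the four atoms beside the axis of case B, C12 bears a hydroxy group, C20 bears a hydrogen, C18 bears a hydroxy group and C13 bears a hydrogen. In the flat form of case B C18 lines up with C20, and C13 with C12. How far this time? The twist about C17-C16 of case B reads 1° at the saddle point, against about 55° in the form it leaves and about 55° in the form it reaches. At the transition state the torsion C18-C17-C16-C12 of case B comes to 180°. Which contacts form? At the saddle point, where C18 of case B meets C20, O11···H20 is down to 1.91 Å. Where C13 of case B passes C12, H13···O14 closes to 1.92 Å in the transition state. And the axis? C17-C16 of case B moves from 1.49 Å through 1.51 Å at the saddle point to 1.49 Å. The angle C18-C17-C16 of case B goes from 121° in the form it leaves to 124° at the transition state and to 121° in the form it reaches.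

What does each climb cost? The zero is the first minimum, in gas-phase electronic energy. The computation returns a 5.4 kcal/mol barrier for case A and a saddle point 10.7 kcal/mol above the start for case B. One starting conformer of each molecule was followed. The end minus the start of case A is 0.1 kcal/mol, too little to call one the lower. The end minus the start of case B comes to 0.0 kcal/mol, and the two count as level. A single saddle point was found in each molecule, and more may exist. Which barrier tops the other? Case B has the higher barrier, 5.3 kcal/mol above that of case A. Turn back to the drawings, where case A carries a sulfonamide on its outer ring and case B carries methoxy groups and aminophenyl rings. These are different molecules, so a gap in barrier need not come from the axis alone.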